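Which groups sit on or next to the reacting atoms? The reaction as drawn is `F[C:6]([CH:7]=[CH2:9])=[CH2:4].CC/[CH:8]=[N:5]/C>>CC[C@H:8]1[CH2:4][C:6](F)=[CH:7][CH2:9][N:5]1C`. Fluorine sits on C6, which is bonded to the methylene end C4 and to C7; C7 carries the other methylene end, C9. In the other molecule C8 bears an ethyl group and a double bond to N5, and N5 bears a methyl group.

What kind of step is this?

As drawn, from left to right, this step is a hetero-Diels-Alder reaction of a diene with a heterodienophile.

Which bonds change? Two bonds form, C4-C8 and C9-N5. C6-C7 rises to a double bond, and C4-C6, C7-C9 and C8-N5 drop to single bonds. The product ring, as drawn, has six atoms and keeps the fluorine on C6.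

What might one foresee from these structures? The forecaster judged the imine to be a neutral, unactivated partner. It reasoned that the fluorine would polarize the diene rather than strongly speed the addition. It reasoned that a weak electronic match between the partners would raise the barrier. For the reaction energy, the forecaster reasoned that two pi bonds would be traded for two new sigma bonds. It thought the strong carbon-nitrogen pi bond would make the step less exothermic than an all-carbon cycloaddition. It still expected the overall trade to be clearly favorable.

How high is the barrier? For the numbers that now enter, the level is ωB97M-V/def2-TZVP//B3LYP-D3(BJ)/def2-SVP in the gas phase, the energies are given in electronic energy and a barrier is counted from the separated molecules, unless something else is named. The calculation gives a barrier of 23.6 kcal/mol at ωB97M-V/def2-TZVP//B3LYP-D3(BJ)/def2-SVP in the gas phase, in electronic energy, above the separated molecules. The blind forecast of 30.0 kcal/mol for the barrier in electronic energy above the separated molecules at ωB97M-V/def2-TZVP//B3LYP-D3(BJ)/def2-SVP in the gas phase was 6.4 kcal/mol too high.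

How does that number depend on the level of theory, with the geometries left as they are? The barrier in electronic energy above the separated molecules in the gas phase, always with the saddle point and the minima on both sides as optimised at B3LYP-D3(BJ)/def2-SVP, comes to 18.3 kcal/mol at B3LYP-D3(BJ)/def2-SVP, 21.1 kcal/mol at M06-2X/6-311+G(d,p), 16.3 kcal/mol at PBE0-D3(BJ)/def2-SVP, 23.8 kcal/mol at ωB97X-D/def2-TZVP and 23.6 kcal/mol at ωB97M-V/def2-TZVP.

How large is each shift against the level of the geometries themselves? In electronic energy in the gas phase, the change from B3LYP-D3(BJ)/def2-SVP to M06-2X/6-311+G(d,p)//B3LYP-D3(BJ)/def2-SVP raises the barrier, counted from the separated molecules, by 2.8 kcal/mol. In electronic energy in the gas phase, the change from B3LYP-D3(BJ)/def2-SVP to PBE0-D3(BJ)/def2-SVP//B3LYP-D3(BJ)/def2-SVP lowers the barrier, counted from the separated molecules, by 2.0 kcal/mol. In electronic energy in the gas phase, the change from B3LYP-D3(BJ)/def2-SVP to ωB97X-D/def2-TZVP//B3LYP-D3(BJ)/def2-SVP raises the barrier, counted from the separated molecules, by 5.5 kcal/mol.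

What do the four continuum models do to the barrier? Going from the gas phase to a conductor-like polarizable continuum model of acetonitrile at B3LYP-D3(BJ)/def2-SVP, in electronic energy, moves the barrier, counted from the separated molecules, by 1.0 kcal/mol: the two values count as about the same. Going from the gas phase to the SMD (solvation model based on density) continuum model of acetonitrile at B3LYP-D3(BJ)/def2-SVP, in electronic energy, moves the barrier, counted from the separated molecules, by 0.0 kcal/mol: the two values count as about the same. Going from the gas phase to a conductor-like polarizable continuum model of toluene at B3LYP-D3(BJ)/def2-SVP, in electronic energy, moves the barrier, counted from the separated molecules, by 0.5 kcal/mol: the two values count as about the same. Going from the gas phase to the SMD (solvation model based on density) continuum model of toluene at B3LYP-D3(BJ)/def2-SVP, in electronic energy, moves the barrier, counted from the separated molecules, by 0.1 kcal/mol: the two values count as about the same.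

Where does the step lead? The path ends with a -31.5 kcal/mol reaction energy at ωB97M-V/def2-TZVP//B3LYP-D3(BJ)/def2-SVP in the gas phase, in electronic energy, between the minima at the two ends of the path. The same path shows a -30.2 kcal/mol reaction energy at B3LYP-D3(BJ)/def2-SVP in the gas phase, in electronic energy, between the minima at the two ends of the path. The separate molecules show a -32.6 kcal/mol reaction energy at ωB97M-V/def2-TZVP//B3LYP-D3(BJ)/def2-SVP in the gas phase, in electronic energy, between the separate, relaxed molecules of the two sides. The blind forecast of -33.0 kcal/mol for the reaction energy in electronic energy between the separate, relaxed molecules of the two sides at ωB97M-V/def2-TZVP//B3LYP-D3(BJ)/def2-SVP in the gas phase was 0.4 kcal/mol too low, which counts as a hit.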